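Notes to self on one step. The forecaster's first thought went to this drawing: `O=C1CC[N+:7](=[CH2:6])[N-:2]1.c1coc([C:4]#[CH:8])n1>>O=C1CC[N:7]2[CH2:6][CH:8]=[C:4](c3ncco3)[N:2]12`.

The step drawn here, read from left to right, is a 1,3-dipolar cycloaddition of an azomethine imine to an alkyne.

Partner A is `[CH2:6]=[N+:7]1CCC(=O)[N-:2]1`, which bears N2, C6 and N7, and partner B is `[CH:8]#[C:4]c1ncco1`, which bears C4 and C8.

Reading the drawing: partner A is a five-membered ring of a carbonyl carbon, two methylene carbons, N7 and N2. N2 carries the formal minus charge and sits next to the carbonyl carbon. N7 carries the formal plus charge and a double bond out of the ring to the methylene C6. In partner B the oxazole ring stands on C4, and C8 is the terminal carbon with its hydrogen. Two bonds form: C6-C8 and N2-C4. C6-N7 drops to a single bond, and C8-C4 drops to a double bond. The product as drawn has two fused five-membered rings, with the oxazole ring as a substituent.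

The forecaster reasoned that N2 would be the nucleophilic end of the dipole, while C6 would be the electrophilic end. It thought the oxazole ring would polarise the triple bond and make C8 the end for C6 to attack. It also thought that C4 would pair with N2. It supposed that both frontier pairings would reinforce that orientation (probably a mistake, as the oxazole ring should make the alkyne's LUMO larger on C8, which favours joining N2 to C8), and that this would keep the barrier down. Against this, the forecaster judged that the ring of the dipole and the carbonyl next to N2 would push the barrier up somewhat. It also judged that an alkyne would be a less reactive partner than an activated alkene. The forecaster guessed a single figure for the barrier from this weighing.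

For the saddle point, the forecaster expected C6-C8 at the unsubstituted C8 to be the shorter of the two new bonds. The forecaster reasoned that N2-C4 would trail because the substituent on C4 would get in the way and the carbonyl would tie up part of the lone pair on N2. The forecaster assumed a strongly exothermic step, and it concluded that the transition state would be central.

Now the energies. Unless something else is named, barriers are counted from the separated molecules and given in electronic energy with zero-point energy, in the gas phase, at ωB97M-V/def2-TZVP//B3LYP-D3(BJ)/def2-SVP.

Partner A, taken to its shape at the saddle point, carries an electronic distortion energy of partner A of 10.4 kcal/mol at B3LYP-D3(BJ)/def2-SVP in the gas phase. Partner B carries an electronic distortion energy of partner B of 8.1 kcal/mol at B3LYP-D3(BJ)/def2-SVP in the gas phase. Opposite these stands an electronic interaction energy of -16.5 kcal/mol between the two distorted partners at the transition state at B3LYP-D3(BJ)/def2-SVP in the gas phase.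

Next, the height of the climb. One set of structures, the saddle point and the minima on both sides as optimised at B3LYP-D3(BJ)/def2-SVP, gives a barrier in electronic energy with zero-point energy above the separated molecules in the gas phase of 2.9 kcal/mol at B3LYP-D3(BJ)/def2-SVP, 5.7 kcal/mol at M06-2X/6-31G(d), 6.0 kcal/mol at ωB97X-D/def2-SVP and 8.7 kcal/mol at ωB97M-V/def2-TZVP. The blind forecast of 16.0 kcal/mol for the barrier in electronic energy with zero-point energy above the separated molecules at ωB97M-V/def2-TZVP//B3LYP-D3(BJ)/def2-SVP in the gas phase proved 7.3 kcal/mol too high.

Now the geometry of the saddle point, starting at the terminal carbon. The optimised structure has a C6-C8 distance of 2.09 Å at the transition state. The forecast of 2.20 Å for C6-C8 proved 0.11 Å too long, which counts as a hit.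

The bond to the substituted carbon is the other one to check. Here the same structure has an N2-C4 distance of 2.55 Å, and on this distance, the forecast of 2.40 Å for N2-C4 proved 0.15 Å too short, which counts as a hit.

For scale, the path ends with a C6-C8 distance of 1.51 Å at the product end of the path and an N2-C4 distance of 1.40 Å.

How far have the bonds come? By bond order is meant the Wiberg bond order in the IAO basis, by charge the IAO charge, at B3LYP-D3(BJ)/def2-SVP. The saddle point carries a C6-C8 bond order of 0.39 at the transition state and an N2-C4 bond order of 0.16. The two bonds that lose order stand beside them, with a C6-N7 bond order of 1.37 and a C8-C4 bond order of 2.46. C6-C8 stands at 38% of its change in bond order, and N2-C4 stands at 15% of its change in bond order. On average the two forming bonds stand at 26% of their change in bond order. The blind forecast that the transition state would be central does not hold: this is an early transition state.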